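A: Start with the groups on the reacting atoms in `F[C@@H:2]([CH2:9][CH:3]=[CH2:7])[C:1](F)=[CH2:5]>>F/[CH:2]=[C:1](/F)[CH2:5][CH2:7][CH:3]=[CH2:9]`. One fluorine sits on C2 and another on C1. C1 is also double-bonded to C5, a methylene end.

B: And at the other end of the chain?

A: C7 is a methylene end, double-bonded to C3, and it carries no fluorine. C9 is the methylene that links C3 to C2.

B: Which bonds must change?

A: C7-C5 forms and C9-C2 breaks. The reacting atoms are C1, C2, C9, C3, C7 and C5, a ring of six atoms. The step drawn here, read from left to right, is a Cope rearrangement.

B: How will you follow those bonds along the path?

A: Bond orders are Wiberg bond orders in the IAO basis.

B: From the structures alone, what would one expect?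

A: The forecaster reasoned that fluorine on C2 would weaken C9-C2 by its inductive pull, a premise that is probably mistaken, since that pull tends to strengthen an adjacent carbon-carbon bond slightly. The forecaster argued that fluorine would also stabilise the allylic character developing on C2 and C1.

B: And the barrier?

A: The forecaster reasoned that fluorine on the breaking side and the new trisubstituted fluoroalkene should lower it a little from that of unsubstituted dienes.

B: What about the sequence of the two bonds?

A: The forecaster argued that the supposedly weakened C9-C2 should run ahead of C7-C5.

B: And the place of the transition state?

A: The forecaster expected it to lie centrally along the path. The whole process should be one concerted stage.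

B: Now the calculation. On what terms do we read it?

A: Unless the sentence names something else, read every energy as electronic energy at B3LYP-D3(BJ)/def2-SVP in the gas phase and every barrier as measured from the minimum at the reactant end of the path. At the saddle point the six reacting atoms lie in a chair.

B: Where do C7-C5 and C9-C2 stand near the start of the stretch?

A: 5% of the way along the stretch of the path in which the bonds change, the electronic energy at B3LYP-D3(BJ)/def2-SVP in the gas phase lies 13.8 kcal/mol above the minimum at the reactant end of the path; C7-C5 measures 2.52 Å (bond order 0.07), C9-C2 measures 1.58 Å (0.93).

B: And C7-C5 and C9-C2 at the top of the climb?

A: 51% of the way along that stretch, the energy lies at 35.7 kcal/mol; C7-C5 measures 2.01 Å (bond order 0.51), C9-C2 measures 1.99 Å (0.51). The path goes on beyond the point at 51% of that stretch: the energy there is still 31.8 kcal/mol above the minimum at the product end of the path. Next comes a reaction energy that comes to 3.9 kcal/mol between the minima at the two ends of the path, in electronic energy at B3LYP-D3(BJ)/def2-SVP in the gas phase.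

B: How high is the barrier?

A: The calculation gives a barrier of 40.8 kcal/mol above the minimum at the reactant end of the path, in electronic energy at ωB97M-V/def2-TZVP//B3LYP-D3(BJ)/def2-SVP in the gas phase. Beside it stands a barrier of 35.7 kcal/mol above the minimum at the reactant end of the path, in electronic energy at B3LYP-D3(BJ)/def2-SVP in the gas phase. The blind forecast of 30.0 kcal/mol for the barrier in electronic energy above the minimum at the reactant end of the path at B3LYP-D3(BJ)/def2-SVP in the gas phase was 5.7 kcal/mol too low.

B: Where does the transition state lie?

A: The transition state comes at 53% of the stretch of the path in which the bonds change. As for its place, the blind forecast that the transition state would be central holds: at the transition state the two forming and breaking bonds stand, on average, at 52% of their change in bond order; under 40% counts as early and over 60% as late, so it is central; the per cent of the stretch measures something else, the place on the way.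

B: Do the two bonds change together or one after the other?

A: C7-C5 has made half of its change by 50% of the stretch of the path in which the bonds change, and C9-C2 has made half of its change by 53% of that stretch. The blind forecast that C9-C2 would change before C7-C5 along the path stays open: the calculation does not settle it.

B: And the overall shape of the path?

A: The forecast that the path would run in one stage holds: along the path the bonds change in one stage.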